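Question: in `O=[C:5]1[O:6][CH2:9][C@@H:2]1c1ccoc1>>O=[C:5]=[CH:2]c1ccoc1.[O:6]=[CH2:9]`, which bonds change between the labelled atoms, and what do the drawn structures place at those atoms?

The bonds to break are C2-C9 and O6-C5, and the drawing shows no new bond between atoms that are unbonded in the reactant. As drawn, from left to right, this step is a [2+2] cycloreversion of a beta-lactone to a ketene and a carbonyl compound.

The reactant `O=[C:5]1[O:6][CH2:9][C@@H:2]1c1ccoc1` is a beta-lactone, a four-membered ring of C2, C5, O6 and C9 in which C5 is the carbonyl carbon. C2 is a stereocentre; it carries one hydrogen and a furan ring, attached at a beta position of the furan. C9 is a methylene carbon bonded to O6. C2-C5 rises to a double bond, which gives the ketene `O=[C:5]=[CH:2]c1ccoc1`, where C5 is joined by double bonds to both C2 and its oxygen. C9-O6 rises to a double bond, which gives formaldehyde, `C=O`. The drawn stereocentre at C2 is absent from the ketene.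

The zero of every barrier is the reactant at its lowest located minimum; the structures are the gas-phase ones throughout, and a solvent model is laid on them in single-point calculations; the level is B3LYP-D3(BJ)/def2-SVP throughout, and the kind of energy is electronic. From a conductor-like polarizable continuum model of acetonitrile to the SMD (solvation model based on density) continuum model of acetonitrile this step's barrier goes from 58.8 kcal/mol to 59.3 kcal/mol, a shift of +0.5 kcal/mol with the change of model. Looking at all 167 counted steps of this class, the same change of model shifts the barrier by +0.5 kcal/mol in the median, and by +0.3 kcal/mol to +0.8 kcal/mol in eight of ten; this step is one of the counted; it lies within that span. Turning to a further step of this class, add 0.5 kcal/mol to the value in the conductor-like model of acetonitrile, and the result estimates that step's barrier in the SMD model of acetonitrile; the margin on that is 0.3 kcal/mol, the farthest that the span runs from its median; the margin takes up the spread of the shift: how near a continuum model comes to a real solvent is another matter; the margin of this class is larger than half of its median shift (0.3 kcal/mol against 0.5 kcal/mol): in eight of ten counted steps the barrier shifts the same way, by +0.3 kcal/mol at one end and +0.8 kcal/mol at the other. Put to this step, the rule gives 58.8 kcal/mol plus 0.5 kcal/mol, or 59.3 kcal/mol: to the tenth the barrier computed in the SMD model of acetonitrile; without the 0.5 kcal/mol of the rule the gap is 0.5 kcal/mol.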